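Look at `Br[C:6](=[CH2:1])[CH:7]=[O:4].CCO[C:9]1=[CH:8]CCC1>>CCO[C@@:9]12CCC[C@@H:8]1[CH2:1][C:6](Br)=[CH:7][O:4]2` and start with the groups on the reacting atoms. In `[CH2:1]=[C:6](Br)[CH:7]=[O:4]` the chain runs C1, C6, C7, O4: C1 is a methylene end, C6 carries the bromine, and C7 carries one hydrogen and a double bond to O4. What about `CCO[C:9]1=[CH:8]CCC1`? Its reacting double bond is C8-C9, inside a five-membered ring; C9 carries the ethoxy group and C8 carries one hydrogen.

Which bonds change as drawn? C1-C8 and O4-C9 are new bonds, so the two ends of the chain close onto the double bond of the ring. C1-C6, C7-O4 and C8-C9 each drop to a single bond, and C6-C7 rises to a double bond. The bromine stays on C6, and the ethoxy group stays on C9, which now also bears O4.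

The calculation finds a saddle point between the two sides, with the reacting atoms in a ring of six atoms, in the exo shape. As drawn, from left to right, this step is a hetero-Diels-Alder reaction of a heterodiene with an alkene. The group on the reacting carbon of the ring sits under the diene's two inner atoms, and the ring that holds the reacting double bond points away from them.

How high is that saddle point, and how far does its number differ from level to level? Here the level is B3LYP-D3(BJ)/def2-SVP in the gas phase, energies are told in electronic energy and a barrier is measured from the separated molecules, save where something else is named. The saddle point and the minima on both sides were optimised with B3LYP-D3(BJ)/def2-SVP, and each other level is a single point on those structures. The level of the geometry gives a 3.8 kcal/mol barrier at B3LYP-D3(BJ)/def2-SVP in the gas phase, in electronic energy, above the separated molecules. The two ends of the path stand at a -35.8 kcal/mol reaction energy at B3LYP-D3(BJ)/def2-SVP in the gas phase, in electronic energy, between the separate, relaxed molecules of the two sides.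

Now keep the structures and take another basis set. This gives a 3.3 kcal/mol barrier at B3LYP-D3(BJ)/6-31G(d)//B3LYP-D3(BJ)/def2-SVP in the gas phase, in electronic energy, above the separated molecules, and for the two ends of the path it gives a -35.0 kcal/mol reaction energy at B3LYP-D3(BJ)/6-31G(d)//B3LYP-D3(BJ)/def2-SVP in the gas phase, in electronic energy, between the separate, relaxed molecules of the two sides. Going from B3LYP-D3(BJ)/def2-SVP to B3LYP-D3(BJ)/6-31G(d)//B3LYP-D3(BJ)/def2-SVP, in electronic energy in the gas phase, moves the barrier, counted from the separated molecules, by 0.5 kcal/mol: the two values count as about the same.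

What does one more basis set give on the same structures? Here we have an 8.5 kcal/mol barrier at B3LYP-D3(BJ)/def2-TZVP//B3LYP-D3(BJ)/def2-SVP in the gas phase, in electronic energy, above the separated molecules, beside a -27.8 kcal/mol reaction energy at B3LYP-D3(BJ)/def2-TZVP//B3LYP-D3(BJ)/def2-SVP in the gas phase, in electronic energy, between the separate, relaxed molecules of the two sides. Going from B3LYP-D3(BJ)/def2-SVP to B3LYP-D3(BJ)/def2-TZVP//B3LYP-D3(BJ)/def2-SVP, in electronic energy in the gas phase, raises the barrier, counted from the separated molecules, by 4.7 kcal/mol.

Two levels remain, each with a functional of its own. The next one brings a 6.5 kcal/mol barrier at M06-2X/6-31G(d)//B3LYP-D3(BJ)/def2-SVP in the gas phase, in electronic energy, above the separated molecules, and the ends of the path stand at a -41.6 kcal/mol reaction energy at M06-2X/6-31G(d)//B3LYP-D3(BJ)/def2-SVP in the gas phase, in electronic energy, between the separate, relaxed molecules of the two sides. Going from B3LYP-D3(BJ)/def2-SVP to M06-2X/6-31G(d)//B3LYP-D3(BJ)/def2-SVP, in electronic energy in the gas phase, raises the barrier, counted from the separated molecules, by 2.7 kcal/mol.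

And the last one? It brings a 6.5 kcal/mol barrier at ωB97X-D/def2-SVP//B3LYP-D3(BJ)/def2-SVP in the gas phase, in electronic energy, above the separated molecules, beside a -41.5 kcal/mol reaction energy at ωB97X-D/def2-SVP//B3LYP-D3(BJ)/def2-SVP in the gas phase, in electronic energy, between the separate, relaxed molecules of the two sides. Going from B3LYP-D3(BJ)/def2-SVP to ωB97X-D/def2-SVP//B3LYP-D3(BJ)/def2-SVP, in electronic energy in the gas phase, raises the barrier, counted from the separated molecules, by 2.7 kcal/mol.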